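`[C-:3]#[O+:9].C/N=[CH:2]\[N:7](C)O`

The bonds to be made and broken run among C2, C3, N7 and O9, and you read them off the reaction: `[C-:3]#[O+:9].C/N=[CH:2]\[N:7](C)O>>C/N=[CH:2]\[C:3](=[O:9])[N:7](C)O`. A carbon-carbon bond forms, a carbon-nitrogen bond forms, a carbon-nitrogen bond breaks and a carbon-oxygen triple bond becomes a double bond: this pattern the step shares with the other members of its class, steps that start from two molecules, all from a public data set, all recomputed at one level. Of a structure only the changing bonds, and which of them have an atom in common, decide on membership; 10 non-hydrogen atoms is the largest member's size.

What are the two molecules you start from? One is carbon monoxide, with a triple bond between C3 and O9; C3 bears the formal negative charge and O9 the formal positive charge. The other is an open-chain molecule with one carbon between two nitrogens. That carbon is C2: it carries one hydrogen, a double bond to a nitrogen with a methyl group on it, and a single bond to N7. What sits on N7? A methyl group and a hydroxyl group, beside its bond to C2.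

Which bonds change, label by label? C3-C2 forms, N7-C3 forms, and N7-C2 breaks. C3-O9 drops to a double bond. Where does the carbon of carbon monoxide end up? Between C2 and N7. What is new in the product? C3 now bears C2, N7 and a doubly bonded O9, and neither C3 nor O9 carries a formal charge. N7 now bears C3 where it bore C2. And the saddle point? There C2, C3 and N7 form a ring of three atoms, and O9 lies outside it.

Measured from the separated molecules, the two barriers share one level, B3LYP-D3(BJ)/def2-SVP, which also gave geometries and harmonic frequencies; each gas counts as ideal, 1 atm, 298.15 K; in this class two molecules meet at the saddle point. A Gibbs free energy of activation adds to the electronic barrier the changes in zero-point energy, thermal enthalpy and, times minus the temperature, entropy. This step's barrier goes from 49.8 kcal/mol in electronic energy to 61.5 kcal/mol in free energy: by +11.7 kcal/mol. The entropy term alone comes to +12.3 kcal/mol: at the saddle point two molecules move as one unit, and free motion has turned into vibration. Among 66 steps of this class the correction runs from +9.5 kcal/mol to +11.4 kcal/mol in four cases of five, with +10.5 kcal/mol as its median; the step told here lies over that range. The rule to carry over: electronic barrier plus 10.5 kcal/mol gives the barrier in free energy, within 1.0 kcal/mol for at least four in five counted steps. This step's own sum, 60.3 kcal/mol, misses the computed 61.5 kcal/mol by 1.2 kcal/mol: outside the margin. This step's electronic barrier is better taken from ωB97M-V/def2-TZVP, which on the same geometries gives 60.0 kcal/mol.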